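Start with the reaction as drawn, `C[C:4]1=[C:3](C(F)(F)F)[C@@:6]2(F)[C:8](=O)[O:5][C@@H:1]1[CH:11]=[CH:9]2>>O=[C:8]=[O:5].C[c:4]1[cH:1][cH:11][cH:9][c:6](F)[c:3]1C(F)(F)F`. What sits on the reacting atoms? C6 carries a fluorine and is bonded to the carbonyl carbon C8. C1 carries a hydrogen and is bonded to the bridge oxygen O5. C4, next to C1, carries a methyl group. C3, next to C6, carries the group that varies, here trifluoromethyl. Two bonds break, C6-C8 and C1-O5. C8 leaves with O5 as carbon dioxide, and the remaining ring ends as the benzene ring of `Cc1cccc(F)c1C(F)(F)F`.

All five members share this reaction. Swap the group on C3 and you get, for instance, `CO[C:3]1=[C:4](C)[C@H:1]2[CH:11]=[CH:9][C@:6]1(F)[C:8](=O)[O:5]2`, which has a methoxy group there. Which atom does each group bind to C3? You can read it straight off the drawings: carbon in the trifluoromethyl and phenyl members, oxygen in the methoxy member, sulfur in the methylthio member and bromine in the bromo member. That makes two members with carbon on C3 and three with another element.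

What would you expect from the structures alone? The forecaster reasoned that C1-O5 would stretch ahead of C6-C8 and that C1 would take on positive charge. That charge should reach the group on C3 through C4. A group pushing electron density in should ease the barrier, and a group pulling density out should raise it. Methoxy should give the lowest barrier as the strongest donor. Methylthio should land just above it, because its lone pair would overlap less well with the carbon framework. Phenyl should sit in the middle as a weak donor, and bromo should come above phenyl as an inductive withdrawer with feeble donation. Trifluoromethyl should give the highest barrier, because it would withdraw strongly and donate nothing.

So how high are the barriers? What follows is electronic energy at ωB97M-V/def2-TZVP on geometries from B3LYP-D3(BJ)/def2-SVP in the gas phase wherever nothing else is named, with each barrier counted from the minimum at the reactant end of the path. The blind forecast that the barriers would rise in the order the methoxy member, the methylthio member, the phenyl member, the bromo member and the trifluoromethyl member holds as far as the calculation tells them apart: in rising order of the barrier in electronic energy above the minimum at the reactant end of the path at ωB97M-V/def2-TZVP//B3LYP-D3(BJ)/def2-SVP in the gas phase: the methoxy member, 17.1 kcal/mol; the methylthio member, 19.2 kcal/mol, and the bromo member, 19.5 kcal/mol, and the phenyl member, 19.5 kcal/mol, about the same; the trifluoromethyl member, 21.3 kcal/mol. The series spans a range of 4.2 kcal/mol between the lowest and the highest value of the barrier in electronic energy above the minimum at the reactant end of the path at ωB97M-V/def2-TZVP//B3LYP-D3(BJ)/def2-SVP in the gas phase in the series.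

What else changes from member to member? Take first how evenly the two bonds break. Charges are IAO charges and bond orders are Wiberg bond orders in the IAO basis, at B3LYP-D3(BJ)/def2-SVP. The calculation has a synchronicity of 0.80 at the transition state of the trifluoromethyl member, a synchronicity of 0.74 at the transition state of the phenyl member and a synchronicity of 0.61 at the transition state of the methoxy member. Next come a synchronicity of 0.76 at the transition state of the bromo member and a synchronicity of 0.71 at the transition state of the methylthio member.

How far have the breaking bonds come at the saddle point? On average the two breaking bonds stand at 41% of their change in bond order at the transition state of the trifluoromethyl member, and on average the two breaking bonds stand at 39% of their change in bond order at the transition state of the phenyl member. Beside these, on average the two breaking bonds stand at 35% of their change in bond order at the transition state of the methoxy member, and on average the two breaking bonds stand at 39% of their change in bond order at the transition state of the bromo member. For the remaining member, on average the two breaking bonds stand at 38% of their change in bond order at the transition state of the methylthio member.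

Where on the path does the saddle point stand? The transition state of the trifluoromethyl member is central, and the transition state of the methoxy member is early.

Which breaking bond has travelled further? C1-O5 is further along than C6-C8 at the transition state of the trifluoromethyl member, and at the transition state of the methoxy member, C1-O5 is further along than C6-C8.

Finally, look at the oxygen that leaves with the carbon dioxide. You find O5 with a charge of -0.38 e at the transition state of the trifluoromethyl member, O5 with a charge of -0.40 e at the transition state of the phenyl member and O5 with a charge of -0.41 e at the transition state of the methoxy member. Beside them stand O5 with a charge of -0.39 e at the transition state of the bromo member and O5 with a charge of -0.40 e at the transition state of the methylthio member.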